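In `C=[C:1]=[CH:4][C:2](=[O:3])[OH:9]` the central allene carbon C1 is joined to C4, and C4 to the carbonyl carbon C2, which bears O3 and O9. In `C=[C:1]=[CH:4][C:2](=[O:3])[O:9]O` the same skeleton carries a second oxygen on O9. The step moves O9 from C2 to C1: O9-C1 forms and C2-O9 breaks. C4-C1 drops to a single bond and C2-C4 rises to a double bond. The products are `C=[C:1]([OH:9])[CH:4]=[C:2]=[O:3]` and `C=[C:1]([CH:4]=[C:2]=[O:3])[O:9]O`, each with a ketene end at C2 and O3. The two reactions differ in one group, the one on O9: hydrogen in the hydrogen member, hydroxy in the hydroxy member. That group stands directly on the atom that loses one bond and gains another.

The forecaster reasoned that the barrier would be governed by how easily O9 would let go of C2. It reasoned that a second oxygen on O9 would withdraw density and make O9 a poorer donor into the carbonyl. The forecaster expected C2-O9 to be weaker in the hydroxy member. It expected the hydroxy member to have the lower barrier and it guessed the size of the gap.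

Barriers are counted from the minimum at the reactant end of the path; unless something else is named they are given in electronic energy, in the gas phase, at ωB97M-V/def2-TZVP//B3LYP-D3(BJ)/def2-SVP. The blind forecast that the hydroxy member would have the lower barrier holds: the barrier in electronic energy above the minimum at the reactant end of the path at ωB97M-V/def2-TZVP//B3LYP-D3(BJ)/def2-SVP in the gas phase for the hydroxy member, 45.9 kcal/mol, is lower than that for the hydrogen member, 49.8 kcal/mol. As to the size of the difference, the blind forecast of 3.0 kcal/mol for the gap by which the hydroxy member would lie below the other, both barriers taken in electronic energy above the minimum at the reactant end of the path at ωB97M-V/def2-TZVP//B3LYP-D3(BJ)/def2-SVP in the gas phase, came out 0.9 kcal/mol too small, which counts as a hit. From the hydrogen member to the hydroxy member, the barrier in electronic energy above the minimum at the reactant end of the path at ωB97M-V/def2-TZVP//B3LYP-D3(BJ)/def2-SVP in the gas phase of the hydroxy member lies 3.9 kcal/mol below that of the hydrogen member.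

The question now turns to C2-O9, the bond that breaks at the atom bearing the group. C2-O9 at the transition state of the hydroxy member, 1.62 Å, is longer than that bond at the transition state of the hydrogen member, 1.57 Å. Bond orders are Wiberg bond orders in the IAO basis, at B3LYP-D3(BJ)/def2-SVP. On that scale, the share of its change in bond order that C2-O9 has made at the transition state of the hydrogen member, 37%, is smaller than that at the transition state of the hydroxy member, 43%. The bond that forms is O9-C1. The two members are about the same in the O9-C1 distance and the share of its change in bond order that O9-C1 has made, all at the transition state. The two bonds can also be set beside each other inside each member. C2-O9 at the transition state of the hydrogen member, 1.57 Å, is shorter than O9-C1, 1.82 Å, and C2-O9 at the transition state of the hydroxy member, 1.62 Å, is shorter than O9-C1, 1.82 Å. Along the path, the transition state is central in both members. For the step as a whole, the reaction energy in electronic energy between the minima at the two ends of the path at ωB97M-V/def2-TZVP//B3LYP-D3(BJ)/def2-SVP in the gas phase for the hydroxy member, 7.6 kcal/mol, is higher than that for the hydrogen member, 5.7 kcal/mol.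

One further pair of barriers comes from the method behind the geometries. The hydrogen member has a barrier of 48.8 kcal/mol in electronic energy above the minimum at the reactant end of the path at B3LYP-D3(BJ)/def2-SVP in the gas phase for the hydrogen member. The hydroxy member has a barrier of 43.5 kcal/mol in electronic energy above the minimum at the reactant end of the path at B3LYP-D3(BJ)/def2-SVP in the gas phase for the hydroxy member.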